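A: When this molecule loses methane, how much does the barrier depend on the level of theory?

B: Start with the drawing, `C=[CH:4][N:7]=[C:5](C)[CH3:1]`. N7 carries a vinyl group through C4, and C4 bears H4 and a methylene end. On its other side N7 is double-bonded to C5, and C5 bears two methyl groups, one of which is C1. The whole reaction is `C=[CH:4][N:7]=[C:5](C)[CH3:1]>>C=[C:4]=[N+:7]=[C-:5]C.[CH4:1]`. H4 leaves C4 and ends up on C1, while C1 parts from C5. C1-H4 forms, and C4-H4 and C1-C5 break. C1 departs as methane, `C`. What stays behind is `C=[C:4]=[N+:7]=[C-:5]C`, drawn with a positive formal charge on N7 and a negative one on C5, and C4-N7 rises to a double bond.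

The saddle point of this step and the minima on both sides were optimised at B3LYP-D3(BJ)/def2-SVP. Every other level here is a single point on those same geometries. Two questions are open. Which way does each other level shift the barrier, and by how much? And how high is the barrier at each level? What follows is electronic energy at B3LYP-D3(BJ)/def2-SVP in the gas phase wherever nothing else is named, with each barrier counted from the minimum at the reactant end of the path.

Take the shifts in turn. The dispersion term is the place to begin. At B3LYP-D3(BJ)/def2-SVP, in electronic energy, the D3(BJ) dispersion term moves the barrier, counted from the minimum at the reactant end of the path, by 0.4 kcal/mol, which counts as about the same. Next stands M06-2X/def2-TZVP, with another functional and another basis set in its name. In electronic energy in the gas phase, the change from B3LYP-D3(BJ)/def2-SVP to M06-2X/def2-TZVP//B3LYP-D3(BJ)/def2-SVP raises the barrier, counted from the minimum at the reactant end of the path, by 6.0 kcal/mol. Then comes ωB97M-V/def2-TZVP, with a further functional in its name. In electronic energy in the gas phase, the change from B3LYP-D3(BJ)/def2-SVP to ωB97M-V/def2-TZVP//B3LYP-D3(BJ)/def2-SVP raises the barrier, counted from the minimum at the reactant end of the path, by 6.5 kcal/mol.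

Now the heights themselves, in the same order. The calculation starts from an 89.8 kcal/mol barrier in electronic energy above the minimum at the reactant end of the path at B3LYP-D3(BJ)/def2-SVP in the gas phase. Next in line stands an 89.5 kcal/mol barrier in electronic energy above the minimum at the reactant end of the path at B3LYP/def2-SVP//B3LYP-D3(BJ)/def2-SVP in the gas phase. The third entry is a 95.9 kcal/mol barrier in electronic energy above the minimum at the reactant end of the path at M06-2X/def2-TZVP//B3LYP-D3(BJ)/def2-SVP in the gas phase. The series closes with a 96.3 kcal/mol barrier in electronic energy above the minimum at the reactant end of the path at ωB97M-V/def2-TZVP//B3LYP-D3(BJ)/def2-SVP in the gas phase.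

And the other end of the path, where methane and `C=C=[N+]=[C-]C` lie? The geometry's own level has a reaction energy of 60.3 kcal/mol in electronic energy between the minima at the two ends of the path at B3LYP-D3(BJ)/def2-SVP in the gas phase. Beside it stands a reaction energy of 58.6 kcal/mol in electronic energy between the minima at the two ends of the path at B3LYP/def2-SVP//B3LYP-D3(BJ)/def2-SVP in the gas phase. The third entry here is a reaction energy of 63.4 kcal/mol in electronic energy between the minima at the two ends of the path at M06-2X/def2-TZVP//B3LYP-D3(BJ)/def2-SVP in the gas phase. The series closes with a reaction energy of 65.3 kcal/mol in electronic energy between the minima at the two ends of the path at ωB97M-V/def2-TZVP//B3LYP-D3(BJ)/def2-SVP in the gas phase.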